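`O=[C:1]1[CH2:6][C@:5](c2ccccc2)(c2ccoc2)[O:2]1`

C6-C1 and C5-O2 are the two bonds that have to break, and C6-C5 and O2-C1 are the two bonds to watch, in this reaction: `O=[C:1]1[CH2:6][C@:5](c2ccccc2)(c2ccoc2)[O:2]1>>O=[C:1]=[O:2].c1ccc([C:5](c2ccoc2)=[CH2:6])cc1`. The step drawn here, read from left to right, is a loss of carbon dioxide from a beta-lactone ([2+2] cycloreversion to an alkene).

What do you have on the left? The starting molecule is `O=[C:1]1[CH2:6][C@:5](c2ccccc2)(c2ccoc2)[O:2]1`, and its core is a four-membered ring of C1, C6, C5 and O2. C1 is the carbonyl carbon: it carries an oxygen outside the ring, which has no label, and it is bonded to the ring oxygen O2 and to C6. C6 is a methylene carbon with two hydrogens, and it links C1 to C5. And C5? It is a stereocentre with four different partners: O2, C6, a phenyl ring and a furan ring. The furan is attached through a ring carbon that is not bonded to the furan oxygen. C5 has no hydrogen.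

Now look at where the two breaking bonds lie. C6-C1 joins two carbons, and C5-O2 joins a carbon to the ring oxygen. They are opposite edges of the ring, so cutting both leaves two pieces of two ring atoms each: C1 with O2, and C5 with C6.

What is new on the right? C6-C5 rises to a double bond, and O2-C1 rises to a double bond. The piece with C1 is `O=[C:1]=[O:2]`, where C1 bears two doubly bonded oxygens. The piece with C5 is the alkene `[CH2:6]=[C:5](c1ccccc1)c1ccoc1`, where C5 bears the phenyl and furan rings and C6 bears its two hydrogens. C5 is no stereocentre now.

In this class one molecule passes through the saddle point; level, geometries and harmonic frequencies: B3LYP-D3(BJ)/def2-SVP, gas phase; both barriers count from the reactant at its lowest located minimum. The energy that vibrations keep at absolute zero, the zero-point energy, differs between starting point and saddle point: that difference is added. A correction of -1.9 kcal/mol leads from 25.1 kcal/mol in electronic energy to 23.2 kcal/mol with zero-point energy. In the 170 reactions counted for this class the median correction is -2.4 kcal/mol, four in five from -2.8 kcal/mol to -2.0 kcal/mol. What to try on a further reaction of the class: take off 2.4 kcal/mol, allow a margin of 0.4 kcal/mol; at least four cases in five stayed inside that. Here: 22.7 kcal/mol with the median correction, 23.2 kcal/mol by the calculation: 0.5 kcal/mol apart, outside the margin.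

How often such an estimate holds was counted on some computed cases of the class; for further cases it may hold less often.

This step's electronic barrier is better taken from ωB97M-V/def2-TZVP, which on the same geometries gives 32.6 kcal/mol.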